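Three bonds have to change their status in `CCC(C)(C)[C:5]#[CH:3].C[S:1][OH:7]>>CCC(C)(C)[C:5](=[CH2:3])[S@:1](C)=[O:7]`: C3-H7 and C5-S1 form, and O7-H7 breaks. C3-C5 is drawn as a triple bond on the left and as a double bond on the right, and S1-O7 goes from a single bond to a double bond.

Reading the partners makes those changes concrete. In `[CH:3]#[C:5]C(C)(C)CC`, C3 is the terminal carbon, and C5 carries a carbon with two methyl groups and an ethyl group. In `C[S:1][OH:7]`, S1 bears a methyl group and O7, and O7 bears H7. On the right, the former H7 sits on C3, S1 sits on C5, and S1 still holds O7. As drawn, from left to right, this step is a syn addition of a sulfenic acid to an alkyne over five centres, giving the vinyl sulfoxide.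

How high is the saddle point between these two ends? Throughout, the level is ωB97M-V/def2-TZVP//B3LYP-D3(BJ)/def2-SVP in the gas phase and the energies are given in electronic energy, unless something else is named; a barrier is counted from the separated molecules. The calculation assigns the step a barrier of 13.0 kcal/mol in electronic energy above the separated molecules at ωB97M-V/def2-TZVP//B3LYP-D3(BJ)/def2-SVP in the gas phase.

Does that figure survive once the nuclei are allowed their vibrations? Zero-point energy is the vibrational energy that a molecule keeps even in its lowest vibrational state. Going from electronic energy to electronic energy with zero-point energy at B3LYP-D3(BJ)/def2-SVP in the gas phase lowers the barrier, counted from the separated molecules, by 1.6 kcal/mol. With this term counted, the step has a barrier of 11.4 kcal/mol in electronic energy with zero-point energy above the separated molecules at ωB97M-V/def2-TZVP//B3LYP-D3(BJ)/def2-SVP in the gas phase.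

Where does enthalpy place the same saddle point? Going from electronic energy to enthalpy at B3LYP-D3(BJ)/def2-SVP in the gas phase lowers the barrier, counted from the separated molecules, by 2.3 kcal/mol. The step then shows a barrier of 10.7 kcal/mol in enthalpy above the separated molecules at ωB97M-V/def2-TZVP//B3LYP-D3(BJ)/def2-SVP in the gas phase.

Which way does free energy go? Going from electronic energy to free energy (harmonic, 1 atm) at B3LYP-D3(BJ)/def2-SVP in the gas phase raises the barrier, counted from the separated molecules, by 10.6 kcal/mol. That leaves the step with a barrier of 23.6 kcal/mol in free energy (harmonic, 1 atm) above the separated molecules at ωB97M-V/def2-TZVP//B3LYP-D3(BJ)/def2-SVP in the gas phase.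

The low vibrational modes can be handled in two ways, so how far does the choice reach? Harmonic modes were the treatment just used. The alternative gives the same saddle point a barrier of 24.4 kcal/mol in free energy (low modes after Grimme, 1 atm) above the separated molecules at ωB97M-V/def2-TZVP//B3LYP-D3(BJ)/def2-SVP in the gas phase.

What remains is the standard state, where a standard pressure gives way to a standard concentration. What does this change do to each treatment of the low modes? The harmonic treatment now gives a barrier of 21.7 kcal/mol in free energy (harmonic, 1 M) above the separated molecules at ωB97M-V/def2-TZVP//B3LYP-D3(BJ)/def2-SVP in the gas phase. The treatment after Grimme gives a barrier of 22.5 kcal/mol in free energy (low modes after Grimme, 1 M) above the separated molecules at ωB97M-V/def2-TZVP//B3LYP-D3(BJ)/def2-SVP in the gas phase.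

Where does the step lead once the saddle point is passed? It ends at `C=C([S@](C)=O)C(C)(C)CC`, the vinyl sulfoxide. The path has a reaction energy in electronic energy between the minima at the two ends of the path at B3LYP-D3(BJ)/def2-SVP in the gas phase that comes to -14.2 kcal/mol. The step also has a reaction energy in electronic energy between the minima at the two ends of the path at ωB97M-V/def2-TZVP//B3LYP-D3(BJ)/def2-SVP in the gas phase that comes to -21.3 kcal/mol.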